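Which bonds have to be made and which broken in `COC(=O)[C@:8]12C[C@H](OC)[C@H:3]([CH:1]=[CH:2]1)[O:7][C:4]2=O>>COC(=O)[C:8]1=[CH:2][CH:1]=[CH:3][C@@H](OC)C1.O=[C:4]=[O:7]`? The step drawn here, read from left to right, is a retro-Diels-Alder loss of carbon dioxide from the bicyclic adduct of a 2-pyrone and an alkene. Two bonds break, C8-C4 and C3-O7, and no pair of atoms that stands apart on the left is joined on the right. What does the reactant look like? You have a bicycle with C8 and C3 as its bridgeheads, and three bridges of two atoms run between them. One bridge is C2 and C1, joined by a double bond. The second is C4 and O7: a carbonyl carbon bonded to C8 and a ring oxygen bonded to C3. The third is a methylene group on C8 and a carbon with a methoxy group on C3. What else sits at the two bridgeheads? C8 carries the ester group and C3 carries a hydrogen. Now look at the right side, where you find two molecules. The small one is carbon dioxide: C4, O7 and the carbonyl oxygen that C4 already carries. O7-C4 rises to a double bond. The other is `COC(=O)[C:8]1=[CH:2][CH:1]=[CH:3][C@@H](OC)C1`, a six-membered carbon ring of C8, C2, C1, C3 and the two carbons of the third bridge. C8-C2 rises to a double bond, C1-C3 rises to a double bond, and C2-C1 drops to a single bond. What becomes of the stereocentres at C8 and C3? Each of these atoms is a carbon of a double bond on the right, and its stereocentre is gone. Each barrier stands above the reactant at its lowest located minimum; one level serves throughout, B3LYP-D3(BJ)/def2-SVP, and the energies are electronic; every structure stays as optimised in the gas phase; a solvent model changes the energy alone. From the gas phase to a conductor-like polarizable continuum model of acetonitrile this step's barrier goes from 31.2 kcal/mol to 30.1 kcal/mol; that makes a shift of -1.1 kcal/mol. Taking the 400 counted steps of the class together, the shifts centre on a median of -1.8 kcal/mol, with eight of ten inside -2.4 kcal/mol to -0.8 kcal/mol; this step, itself counted, lies within that span. When a further step of the class is taken up, the class's rule gives that step's barrier in the conductor-like model of acetonitrile as the one in the gas phase less 1.8 kcal/mol, in most cases within 1.0 kcal/mol, the farthest that the span runs from its median; such a margin leaves the continuum model's own error aside; at 1.0 kcal/mol the margin is over half of the median's 1.8 kcal/mol: the rule says which way the barrier shifts rather than how far. Worked through for this step, 31.2 kcal/mol less 1.8 kcal/mol equals 29.4 kcal/mol; the barrier computed in the conductor-like model of acetonitrile is 30.1 kcal/mol; the gap, 0.7 kcal/mol, lies inside the margin; had nothing been taken off, 1.1 kcal/mol would lie between the two.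

How often such an estimate holds was counted on some computed cases of the class; for further cases it may hold less often.

With the geometries unchanged, a better level, ωB97M-V/def2-TZVP, gives this step a gas-phase barrier of 38.3 kcal/mol.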